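How high is the barrier of the step `O=c1o[cH:1][cH:2][cH:5][c:9]1C(F)(F)F.c1csc([C:6]#[CH:3])c1>>O=C1O[C@H:1]2[CH:2]=[CH:5][C@:9]1(C(F)(F)F)[CH:3]=[C:6]2c1cccs1`, and what becomes of that number when the level of theory behind it changes?

Two bonds have to be made, C9-C3 and C1-C6, and no bond has to be broken outright. C9 is the ring carbon that carries the trifluoromethyl group and is joined to the carbonyl carbon of the ring. C1 is the ring carbon that carries hydrogen and is joined to the ring oxygen. C3 is the alkyne end that carries hydrogen, and C6 is the alkyne carbon that carries the thiophene ring. C9 pairs with C3, and C1 pairs with C6. Around these new bonds the drawn pattern shifts: C3-C6 drops to a double bond, C9-C5 and C2-C1 drop to single bonds, and C5-C2 rises to a double bond. The ester group of the ring stays in place, and in the product it bridges C1 and C9, each of which now has four single bonds.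

The step drawn here, read from left to right, is a Diels-Alder reaction of a 2-pyrone with an alkyne.

Three questions stand open. How high does the saddle point of this step lie above the two molecules taken apart? How far does that figure move when the same structures are evaluated at other levels? Where does the step end in energy, relative to its start?

The level is ωB97M-V/def2-TZVP//B3LYP-D3(BJ)/def2-SVP in the gas phase and the energies are given in electronic energy, unless something else is named; a barrier is counted from the separated molecules.

For this pairing of the ring with the alkyne, the calculation finds a barrier of 23.1 kcal/mol in electronic energy above the separated molecules at ωB97M-V/def2-TZVP//B3LYP-D3(BJ)/def2-SVP in the gas phase.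

The structures themselves can stay as they are while the level changes. Side by side, the barrier in electronic energy above the separated molecules in the gas phase, always with the saddle point and the minima on both sides as optimised at B3LYP-D3(BJ)/def2-SVP, comes to 18.3 kcal/mol at B3LYP-D3(BJ)/def2-SVP, 19.9 kcal/mol at M06-2X/6-31G(d), 19.2 kcal/mol at PBE0-D3(BJ)/def2-TZVP, 26.4 kcal/mol at ωB97X-D/def2-TZVP and 23.1 kcal/mol at ωB97M-V/def2-TZVP.

Three of these levels can now be set against the level that supplied the geometries. In the first comparison, in electronic energy in the gas phase, the change from B3LYP-D3(BJ)/def2-SVP to M06-2X/6-31G(d)//B3LYP-D3(BJ)/def2-SVP raises the barrier, counted from the separated molecules, by 1.6 kcal/mol. In the second, in electronic energy in the gas phase, the change from B3LYP-D3(BJ)/def2-SVP to PBE0-D3(BJ)/def2-TZVP//B3LYP-D3(BJ)/def2-SVP moves the barrier, counted from the separated molecules, by 0.9 kcal/mol, which counts as about the same. In the third, in electronic energy in the gas phase, the change from B3LYP-D3(BJ)/def2-SVP to ωB97X-D/def2-TZVP//B3LYP-D3(BJ)/def2-SVP raises the barrier, counted from the separated molecules, by 8.1 kcal/mol.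

That leaves the end of the path.

The step shows a -33.6 kcal/mol reaction energy in electronic energy between the minima at the two ends of the path at ωB97M-V/def2-TZVP//B3LYP-D3(BJ)/def2-SVP in the gas phase.

The path shows a -29.0 kcal/mol reaction energy in electronic energy between the minima at the two ends of the path at B3LYP-D3(BJ)/def2-SVP in the gas phase.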